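`C=CC[N:9]=[N+:1]=[N-:5].Fc1ccccc1[C:7]#[CH:6]`

Start with what sits on the reacting atoms. The azide end N9 carries an allyl group, the middle nitrogen N1 sits between N9 and N5, and the far end N5 carries no group at all. On the alkyne, C6 is the terminal carbon with its hydrogen, and C7 carries a fluorophenyl ring, its fluorine on the ring carbon next to the point of attachment. The step as drawn is `C=CC[N:9]=[N+:1]=[N-:5].Fc1ccccc1[C:7]#[CH:6]>>C=CC[n:9]1[n:1][n:5][c:7](-c2ccccc2F)[cH:6]1`. The step drawn here, read from left to right, is a 1,3-dipolar cycloaddition of an azide to an alkyne. Partner A is `C=CC[N:9]=[N+:1]=[N-:5]`, which bears N1, N5 and N9, and partner B is `[CH:6]#[C:7]c1ccccc1F`, which bears C6 and C7. Two bonds form, N9-C6 and N5-C7. The product has a five-membered ring of three nitrogens and two carbons, with the allyl group and the fluorophenyl ring still in place.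

From the structures alone, the forecaster reasoned that this pair should react slowly. It expected a large orbital gap between the partners and a cost for bending the azide out of line. It thought the fluorinated ring should help the alkyne's empty orbital a bit, and that the allyl group would give no real activation. The forecaster expected the two new contacts to differ in length. It reasoned that N9-C6 should be the shorter contact because C6 would carry the larger coefficient of the accepting orbital and N9 would be the end best placed to start the bond. It expected N5-C7 to be the longer contact because charge developing on C7 would spread into the ring. The forecaster concluded that N9-C6 would also be further along in bond order.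

Now the geometry. The optimised saddle point has N9-C6 at 2.08 Å and N5-C7 at 2.31 Å at the transition state. The forecast of 2.17 Å for N9-C6 proved 0.09 Å too long, which counts as a hit. The forecast of 2.29 Å for N5-C7 proved 0.02 Å too short, which counts as a hit. For comparison, the finished ring has N9-C6 at 1.36 Å at the product end of the path and N5-C7 at 1.37 Å.

Next, the bonding. Charges are IAO charges and bond orders are Wiberg bond orders in the IAO basis, at B3LYP-D3(BJ)/def2-SVP. The two new contacts show a bond order of 0.33 for N9-C6 at the transition state and a bond order of 0.25 for N5-C7. The blind forecast that N9-C6 would be further along than N5-C7 at the transition state has the numbers leaning in its favour: they put N9-C6 ahead, though not by enough on every measure for a firm call. How far has the reaction come at the top of the pass? The two forming bonds have made 22% of their change in bond order on average at the transition state. This is an early transition state. The path has a single stage.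

Then comes the height of the climb. Here the level is ωB97M-V/def2-TZVP//B3LYP-D3(BJ)/def2-SVP in the gas phase, energies are told in electronic energy and a barrier is measured from the separated molecules, save where something else is named. This step has a barrier that comes to 19.6 kcal/mol above the separated molecules, in electronic energy at ωB97M-V/def2-TZVP//B3LYP-D3(BJ)/def2-SVP in the gas phase. The blind forecast of 25.0 kcal/mol for the barrier in electronic energy above the separated molecules at ωB97M-V/def2-TZVP//B3LYP-D3(BJ)/def2-SVP in the gas phase proved 5.4 kcal/mol too high.

What does it cost to bend each partner into shape? The electronic distortion energy of partner A at B3LYP-D3(BJ)/def2-SVP in the gas phase, 18.0 kcal/mol, is larger than that of partner B, 8.2 kcal/mol. Between the two, the calculation has an electronic interaction energy of -12.8 kcal/mol between the two distorted partners at the transition state at B3LYP-D3(BJ)/def2-SVP in the gas phase.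

Where does the step end? The ring closes with a reaction energy that comes to -77.7 kcal/mol between the separate, relaxed molecules of the two sides, in electronic energy at ωB97M-V/def2-TZVP//B3LYP-D3(BJ)/def2-SVP in the gas phase.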